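On seeing the structures, the forecaster thought of one thing: a ring. The step in question is `CC(=O)O/[CH:8]=[CH:2]/[C:9](C)=[CH2:5].O=C[CH:7]=[CH2:1]>>CC(=O)O[C@@H:8]1[CH:2]=[C:9](C)[CH2:5][CH2:1][C@H:7]1C=O`. The step drawn here, read from left to right, is a Diels-Alder reaction. Partner A is `[CH2:5]=[C:9](C)/[CH:2]=[CH:8]/OC(C)=O`, which bears C2, C5, C8 and C9, and partner B is `[CH2:1]=[CH:7]C=O`, which bears C1 and C7.

What can be read off the drawing before anything is computed? C5 joins C1 and C8 joins C7, so a ring of six carbons closes. Two bonds form, C5-C1 and C8-C7. C9-C2 rises to a double bond, while C5-C9, C2-C8 and C1-C7 each drop to a single bond. An acetoxy group stands on C8, a methyl group on C9 and a formyl group on C7.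

The drawing leaves open how the two new bonds share the work, so a sceptic asks what the forecaster made of it. The forecaster reasoned that the acetoxy oxygen on C8 would donate electrons and concentrate the orbital coefficient at the far end, C5. It reasoned that the carbonyl on C7 would pull density away and make C1 the electrophilic site. The forecaster concluded that C5-C1 should be the shorter of the forming bonds at the transition state. It expected C8-C7, which links the two substituted carbons, to stay clearly longer. The forecaster judged that the transition state would sit early because the bonds would still be long and the ring unfinished. The forecaster reasoned that the barrier would combine an electronic climb for this pairing with the entropic cost of bringing two molecules together.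

Each of those claims needs a number of its own. What has to be known at the outset is how long the two new bonds are at the saddle point. The optimised structure has a C5-C1 distance of 2.05 Å at the transition state. The forecast of 2.10 Å for C5-C1 was 0.05 Å too long, which counts as a hit. The other forming bond shows a C8-C7 distance of 2.59 Å. The forecast of 2.52 Å for C8-C7 was 0.07 Å too short, which counts as a hit.

A distance alone leaves open how much bond is present, and a second measure is needed. By bond order is meant the Wiberg bond order in the IAO basis, by charge the IAO charge, at B3LYP-D3(BJ)/def2-SVP. How much bond do those distances carry? The saddle point holds a bond order of 0.46 for C5-C1 at the transition state and a bond order of 0.19 for C8-C7. What share of the whole change is that? C5-C1 stands at 45% of its change in bond order, and C8-C7 stands at 19% of its change in bond order. On average the two forming bonds stand at 32% of their change in bond order. The blind forecast that the transition state would be early holds: the transition state is early.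

What of the bonds in the chain of partner A? Here the saddle point has a bond order of 1.31 for C9-C2 at the transition state, a bond order of 1.42 for C5-C9 and a bond order of 1.55 for C2-C8. On partner B stands a bond order of 1.44 for C1-C7.

Which pair of frontier orbitals lies closer? The gap from the HOMO of partner A to the LUMO of partner B at B3LYP-D3(BJ)/def2-SVP, 4.1 eV, is smaller than the gap from the HOMO of partner B to the LUMO of partner A at B3LYP-D3(BJ)/def2-SVP, 6.3 eV. Does charge pass between the partners at the saddle point? Partner A has given up 0.16 e of charge at the transition state, and partner B has taken up 0.16 e of charge at the transition state.

Energy is the remaining question, and its terms have to be fixed beforehand: here the level is ωB97M-V/def2-TZVP//B3LYP-D3(BJ)/def2-SVP in the gas phase, energies are told in free energy (harmonic, 1 atm) and a barrier is measured from the separated molecules, save where something else is named. The path computed for this step runs through the exo saddle point. How much does the whole step release? Between its two sides lies a -28.4 kcal/mol reaction energy at ωB97M-V/def2-TZVP//B3LYP-D3(BJ)/def2-SVP in the gas phase, in free energy (harmonic, 1 atm), between the separate, relaxed molecules of the two sides. Which partner pays for the change of shape? The electronic distortion energy of partner B at B3LYP-D3(BJ)/def2-SVP in the gas phase, 10.1 kcal/mol, is smaller than that of partner A, 20.2 kcal/mol. How do the parts of the electronic climb fit? The 20.2 kcal/mol of electronic energy to distort partner A, the 10.1 kcal/mol of electronic energy to distort partner B and the electronic interaction energy of -19.2 kcal/mol between them add up to the barrier of 11.1 kcal/mol in electronic energy above the separated molecules at B3LYP-D3(BJ)/def2-SVP in the gas phase. Does a continuum medium move that climb? Going from the gas phase to the SMD (solvation model based on density) continuum model of acetonitrile at B3LYP-D3(BJ)/def2-SVP, in electronic energy, moves the barrier, counted from the separated molecules, by 0.2 kcal/mol: the two values count as about the same.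

How high, then, is the barrier in free energy, and how far does its height depend on the method? On the geometries optimised at B3LYP-D3(BJ)/def2-SVP, the saddle point's and those of the minima on both sides, the barrier in free energy (harmonic, 1 atm) above the separated molecules in the gas phase comes to 25.2 kcal/mol at B3LYP-D3(BJ)/def2-SVP, 34.6 kcal/mol at B3LYP/6-31G(d), 28.3 kcal/mol at M06-2X/6-31G(d), 27.0 kcal/mol at PBE0-D3(BJ)/def2-TZVP and 33.1 kcal/mol at ωB97M-V/def2-TZVP. The blind forecast of 24.5 kcal/mol for the barrier in free energy (harmonic, 1 atm) above the separated molecules at ωB97M-V/def2-TZVP//B3LYP-D3(BJ)/def2-SVP in the gas phase was 8.6 kcal/mol too low.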